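`CC(C)(C)[C@H:1]([CH2:3][N+](=O)[O-])[O:9][CH:5]=[O:4]>>CC(C)(C)/[CH:1]=[CH:3]/[N+](=O)[O-].[O:9]=[CH:5][OH:4]`

`O=[N+]([O-])[CH2:3][C@@H:1](C(F)(F)F)[O:9][CH:5]=[O:4]>>[OH:4][CH:5]=[O:9].O=[N+]([O-])/[CH:3]=[CH:1]/C(F)(F)F`

Read from left to right, both reactions drawn here are of one class: each is an ester pyrolysis (syn elimination of an acid from a carboxylic or carbonic ester).

Same in the tert-butyl member and the trifluoromethyl member: a two-carbon chain of C1 and C3, with a nitro group on C3 and a formate ester on C1, attached through O9. C3 is a methylene carbon, and H3 is one of its two hydrogens. The formyl carbon C5 carries O9 and the carbonyl oxygen O4.

Note for later, the bond changes are identical in both: H3-O4 forms, H3-C3 breaks and C1-O9 breaks. Along with those, C3-C1 rises to a double bond, O9-C5 rises to a double bond and C5-O4 drops to a single bond. At the transition state the reacting atoms H3, C3, C1, O9, C5 and O4 form a ring of six atoms.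

The one thing changed is the group on C1: tert-butyl in the tert-butyl member, trifluoromethyl in the trifluoromethyl member. So the group sits directly on a reacting atom, the carbon that loses its bond to O9, and none of the group's own bonds change as drawn.

Products of each: formic acid, with the former H3 on O4 and O9 as its carbonyl oxygen, plus a nitroalkene with the nitro group on C3 and the varied group on C1.

Every barrier below is an electronic energy at B3LYP-D3(BJ)/def2-SVP; which barrier is the lower is said only for gaps over 1.0 kcal/mol; both media use one set of geometries, optimised in the gas phase; either member's barrier starts from the reactant at its lowest located minimum.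

The barriers in the gas phase are 38.0 kcal/mol for the tert-butyl member and 42.5 kcal/mol for the trifluoromethyl member: the tert-butyl member has the lower barrier, by 4.5 kcal/mol.

In a conductor-like polarizable continuum model of acetonitrile the calculation gives 37.8 kcal/mol for the tert-butyl member and 41.1 kcal/mol for the trifluoromethyl member; between the two lies a gap of 3.3 kcal/mol, the tert-butyl member being the lower.

Between the gas phase and the conductor-like model of acetonitrile the two barriers move by -0.2 kcal/mol (the tert-butyl member) and -1.4 kcal/mol (the trifluoromethyl member); the gap between the two, counted as the trifluoromethyl member's barrier less the tert-butyl member's, changes from +4.5 kcal/mol to +3.3 kcal/mol, by 1.2 kcal/mol.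

Across 195 counted pairs of 216 reactions in this class, a single barrier moves by a median of 0.6 kcal/mol, the gap of a pair by a median of 0.6 kcal/mol, signs left aside; eight of ten gaps stay within 1.4 kcal/mol; of the 136 pairs whose gap is called in the gas phase, the order in the conductor-like model of acetonitrile is the same in 129, the reverse in none and too close to call in 7; the count takes in this pair too.

As for a further pair of this class, the gap in the gas phase stands for the gap in the conductor-like model of acetonitrile, give or take 1.4 kcal/mol in eight cases of ten; a single barrier moves no further here than a gap: 0.6 kcal/mol in the median against 0.6 kcal/mol; these numbers leave aside how near the continuum model comes to the truth.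

Here the gap moves by 1.2 kcal/mol, which is within the allowance of 1.4 kcal/mol; the tert-butyl member has the lower barrier in the gas phase and in the conductor-like model of acetonitrile alike: the order holds.

How often such an estimate holds was counted on some computed cases of the class; for further cases it may hold less often.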